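Student: How high is the barrier of this step, and how far does that number differ from one level of theory to another?

Tutor: Let us begin with the two molecules as drawn. In `CO[C:1]1=[CH:5][CH:7]=[CH:3]C1`, a ring of five atoms, C1 carries the methoxy group, C5 stands next to it, and C1 and C3 are joined through the ring methylene. C3 itself carries a hydrogen. In `C1COC([CH:9]=[O:4])O1`, C9 is the aldehyde carbon and O4 is its oxygen. C9 is attached to a five-membered ring with two oxygen atoms, at the ring carbon between them.

The step as drawn is `CO[C:1]1=[CH:5][CH:7]=[CH:3]C1.C1COC([CH:9]=[O:4])O1>>CO[C@:1]12C[C@H:3]([CH:7]=[CH:5]1)[C@H:9](C1OCCO1)[O:4]2`.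

The step drawn here, read from left to right, is a hetero-Diels-Alder reaction of a diene with a heterodienophile.

Two bonds form, C3-C9 and C1-O4. C9-O4 drops to a single bond. C3-C7 drops to a single bond, C5-C1 drops to a single bond, and C7-C5 rises to a double bond. At the saddle point the reacting atoms form a ring of six atoms, and the shape is endo. The saddle point and the minima on both sides were optimised at B3LYP-D3(BJ)/def2-SVP, and every other level here is a single point on those geometries.

So two questions are open. How far does each of the other levels shift the barrier? And how high is the barrier at each level?

What follows is electronic energy at B3LYP-D3(BJ)/def2-SVP in the gas phase, with each barrier counted from the separated molecules, wherever nothing else is named.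

Begin with the level that puts another basis set on the same functional. As computed, going from B3LYP-D3(BJ)/def2-SVP to B3LYP-D3(BJ)/6-31G(d)//B3LYP-D3(BJ)/def2-SVP, in electronic energy in the gas phase, moves the barrier, counted from the separated molecules, by 0.3 kcal/mol: the two values count as about the same. Then take the level with another functional and another basis set. In the calculation, going from B3LYP-D3(BJ)/def2-SVP to M06-2X/6-311+G(d,p)//B3LYP-D3(BJ)/def2-SVP, in electronic energy in the gas phase, raises the barrier, counted from the separated molecules, by 3.9 kcal/mol.

Now for the heights themselves. For this saddle point, the barrier in electronic energy above the separated molecules in the gas phase, always with the saddle point and the minima on both sides as optimised at B3LYP-D3(BJ)/def2-SVP, comes to 2.7 kcal/mol at B3LYP-D3(BJ)/def2-SVP, 2.4 kcal/mol at B3LYP-D3(BJ)/6-31G(d) and 6.6 kcal/mol at M06-2X/6-311+G(d,p).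

What separates the two sides of the step in energy? The level of the optimisation gives a -16.7 kcal/mol reaction energy at B3LYP-D3(BJ)/def2-SVP in the gas phase, in electronic energy, between the separate, relaxed molecules of the two sides. Next comes a -16.9 kcal/mol reaction energy at B3LYP-D3(BJ)/6-31G(d)//B3LYP-D3(BJ)/def2-SVP in the gas phase, in electronic energy, between the separate, relaxed molecules of the two sides. The last entry is a -18.8 kcal/mol reaction energy at M06-2X/6-311+G(d,p)//B3LYP-D3(BJ)/def2-SVP in the gas phase, in electronic energy, between the separate, relaxed molecules of the two sides.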